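What has to be made and broken between the labelled atoms in `CC(=O)[C:4]#[N+:2][O-:7].O=[N+]([O-])/[CH:8]=[CH:6]/C1CC1>>CC(=O)[C:4]1=[N:2][O:7][C@@H:8]([N+](=O)[O-])[C@@H:6]1C1CC1`, and how high is the barrier of this step? The step drawn here, read from left to right, is a 1,3-dipolar cycloaddition of a nitrile oxide to an alkene. The two bonds to be made are C4-C6 and O7-C8, and no bond between the reacting atoms is broken. C4-N2 drops to a double bond and C6-C8 drops to a single bond, while N2-O7 is drawn as a single bond on both sides of the arrow. The nitrile oxide, `CC(=O)[C:4]#[N+:2][O-:7]`, is a chain of C4, N2 and O7, with a triple bond between C4 and N2, a formal positive charge on N2 and a formal negative charge on O7. C4 carries an acetyl group, so it is bonded directly to a ketone carbonyl. The alkene, `O=[N+]([O-])/[CH:8]=[CH:6]/C1CC1`, has a double bond between C6 and C8, drawn trans, and each of these two carbons carries one hydrogen. C8 bears a nitro group and C6 bears a cyclopropyl group. The new bonds join C4 to the carbon with the cyclopropyl group and O7 to the carbon with the nitro group. At the saddle point the reacting atoms form a ring of five atoms. The product, `CC(=O)[C:4]1=[N:2][O:7][C@@H:8]([N+](=O)[O-])[C@@H:6]1C1CC1`, contains a new five-membered ring made up of C4, N2, O7, C8 and C6. In this ring N2 and O7 bear no formal charge, C4 keeps its acetyl group, and C8 and C6 are stereocentres, each drawn with a defined configuration. Both barriers are electronic energies in the gas phase, counted from the separated molecules, on geometries from B3LYP-D3(BJ)/def2-SVP. +3.8 kcal/mol: by so much this step's barrier moves from B3LYP-D3(BJ)/def2-SVP, 6.1 kcal/mol, to B3LYP-D3(BJ)/def2-TZVP, 9.9 kcal/mol. Of its class 1,453 steps are computed alike: for them that move has a median of +2.9 kcal/mol, and eight of ten lie between +2.1 kcal/mol and +4.0 kcal/mol: this step lies inside that span. What to allow for on a next step of this class computed alike: 1.1 kcal/mol around the barrier at B3LYP-D3(BJ)/def2-SVP with the class's median added, as in eight of ten or more of these steps. For this step the sum is 9.0 kcal/mol and the barrier at B3LYP-D3(BJ)/def2-TZVP 9.9 kcal/mol: 0.9 kcal/mol apart, within the allowance.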